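A: The forecaster saw the structures, the bonds that change, the level, the medium and what was asked, and it saw no number of the calculation. The reaction before it was `Clc1ccc(cc1)-c1c([CH:4]=[O:9])c(C)on1.[OH:10][C:1]([C@@H]1CCC[N:6]1[C:8]1CCOC[CH:2]=1)=O>>c1(c(c(on1)C)[C@H:4]([C@H:2]1COCC/[C:8]1=[N+:6]1\CCC[C@H]1[C:1]([O-:10])=O)[OH:9])-c1ccc(Cl)cc1`.

B: What can anyone read off that drawing?

A: C4 is the aldehyde carbon and O9 its oxygen. In the pyranone proline enamine, C2 is double-bonded to C8, C8 carries N6, and H10 sits on O10 of the acid group. In the product, C4-C2 and O9-H10 are new bonds and H10-O10 is lost. C8-C2 and C4-O9 turn into single bonds and N6-C8 turns into a double bond. N6 bears the positive charge in the product, and O10 bears the negative one.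

A: The step is an addition of a proline enamine to an aldehyde.

B: What did the forecaster make of that?

A: The forecaster pictured one cyclic arrangement in which C2 attacks C4 while H10 moves from O10 to O9. It reasoned that the acid would neutralise the developing alkoxide and make the step feasible. The forecaster argued that a charge-separated product would have no stabilisation in the gas phase, so the proton should be well across at the saddle point. From this, H10-O10 should be stretched well beyond its normal length.

B: And the forming bond?

A: The forecaster guessed a single length for C4-C2, close to the usual range it expected for such an attack.

B: What about the height?

A: The forecaster thought the isoxazole ring on the aldehyde should help. It expected the nitrogen lone pair to push into the enamine, and it assumed the acid would activate the carbonyl before attack. The groups flanking C4 and the ring at C2 should hinder the approach and push the barrier slightly upward. The forecaster concluded that the barrier would be mostly electronic, and it guessed one value for it.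

B: So what stands behind the calculated numbers?

A: The source of energies and geometries is OrbMol v2, which is a neural network potential. The measure is gas-phase free energy (low modes treated after Grimme, 1 atm and 298 K), from the partners' complex.

B: How high is the step?

A: The calculation returns a 16.8 kcal/mol barrier. The blind forecast of 14.0 kcal/mol for the barrier lies 2.8 kcal/mol under the calculated value. Just one starting conformer and arrangement of the partners was followed.

B: And the two sides of the step?

A: Next comes a 0.4 kcal/mol reaction energy from one end of the path to the other.

B: Now the carbon-carbon bond.

A: The computed structure shows C4-C2 measuring 2.00 Å at the transition state. The forecast of 1.95 Å for C4-C2 is 0.05 Å shorter than the calculated value. Opposite it stands a C4-C2 distance of 1.58 Å at the end of the path.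

B: How far has that bond come?

A: The bond orders are of Wiberg's kind, taken from GFN2-xTB. The structure carries a bond order of 0.43 for C4-C2 in the transition state, beside a bond order of 1.32 for C8-C2 and a bond order of 1.38 for N6-C8.

B: And the two carbon-oxygen bonds of the aldehyde and the acid?

A: Here the computed structure carries a bond order of 1.40 for C4-O9 and a bond order of 1.24 for O10-C1.

B: What of the proton at the aldehyde oxygen?

A: The geometry shows O9-H10 measuring 1.43 Å in the transition structure, and opposite it stands an O9-H10 distance of 0.98 Å at the path's product end. Its bonding at the saddle point comes to a bond order of 0.20 for O9-H10 at the saddle point.

B: And the bond that breaks?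

A: Its computed bonding comes to a bond order of 0.63 for H10-O10. The acid proton shows H10-O10 at 0.98 Å in the path's first minimum and an H10-O10 distance of 1.06 Å at the transition state. The forecast of 1.20 Å for H10-O10 is 0.14 Å longer than the calculated value. The potential was fitted to ωB97M-V/def2-TZVPD. The energy of the saddle point was lowered by three tenths of a kcal/mol, to agree with DFT on similar steps.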